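I write the step down. `OC[C@@H]1[C@@H](O)[C@@H](O)[C@@H](O1)n1c2c(c(c1)C(N)=O)c(n[n:4]n2)N.[CH3:1][Br:5]>>[n+:4]1([CH3:1])nc(N)c2c(C(N)=O)cn(c2n1)[C@@H]1O[C@@H]([C@@H](O)[C@H]1O)CO.[Br-:5]` N4 is the middle atom of three ring nitrogens in a row, and it bears no substituent in the reactant. Both of its ring neighbours are nitrogens. One of them is bonded to the ring carbon that carries the amino group. The other is bonded to a ring-fusion carbon, next to the nitrogen that carries the sugar ring. The carboxamide group stands on the five-membered ring. On the other partner, C1 carries three hydrogens and Br5. In the product N4 bears the methyl group and a formal positive charge, and Br5 is a bromide anion. N4-C1 forms. C1-Br5 breaks. The drawing shows a displacement of halide from an alkyl halide by the ring nitrogen of a pyridine-type ring.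

One saddle point lies between these two sides. How high is it? In which kind of energy do I state it? From where do I count it? I take these questions one at a time. I fix the convention: barriers start from the isolated molecules, in gas-phase electronic energy, unless noted. The origin of the structures and energies is OrbMol v2, which is a neural network potential. I begin with the bare number: the step has a 22.8 kcal/mol barrier, in electronic energy, above the separate molecules. One starting conformer lies behind the barrier.

Now I change the kind of energy. Free energy (298 K and 1 atm, low modes treated after Grimme) instead of electronic energy lifts the barrier measured from the separated molecules by 14.1 kcal/mol. The treatment of low modes after Grimme gives each vibration an entropy between that of a harmonic oscillator and that of a free rotor, closer to the rotor the softer the vibration, and it keeps zero-point energy and enthalpy harmonic. The step now stands at a 36.9 kcal/mol barrier, in free energy, above the separated molecules.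

Next comes the zero. For two partners I have two places to count from: the separated molecules, or the pair that they form. I turn to the pair. Counting from the complex of the two partners instead of the separate molecules adds 10.0 kcal/mol to the electronic barrier. The step then has a 32.8 kcal/mol barrier, in electronic energy, above the two partners' complex. In free energy I write down a 34.7 kcal/mol barrier, in free energy, above the partners' complex. The potential stands in for ωB97M-V with def2-TZVPD.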